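`Cl[C:7]#[N+:4][O-:1].O=C(C1CC1)[CH:8]=[CH2:6]`

The ring in which everything happens has five members: O1, N4 and C7 from `Cl[C:7]#[N+:4][O-:1]`, and C6 and C8 from `O=C(C1CC1)[CH:8]=[CH2:6]`. In the first partner O1 carries the formal negative charge, N4 the formal positive charge, and C7 bears the chlorine and is drawn with a triple bond to N4. In the second partner C6 is the terminal methylene carbon of the alkene, and C8 is the alkene carbon joined to the carbonyl group, which in turn holds the cyclopropyl ring. The product is `O=C(C1CC1)[C@H:8]1[O:1][N:4]=[C:7](Cl)[CH2:6]1`.

Reading the two sides of the equation against each other gives the list of changes. C7-C6 forms. O1-C8 forms. C7-N4 drops to a double bond, and C6-C8 drops to a single bond. The bond from O1 to N4 is drawn single on both sides and is left aside in what comes next. The saddle point of the computed path holds the five reacting atoms in a ring, with the enone in its s-cis shape.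

Three questions stay open once the structures have been read. How high is the barrier? Where on the path does the transition state lie? Do the two new bonds close together, or one after the other? Two conventions are needed for the answers. On the quantities that describe bonding, charges are IAO charges and bond orders are Wiberg bond orders in the IAO basis. On the energies, unless something else is named, an energy here is an electronic energy at B3LYP-D3(BJ)/def2-SVP in the gas phase, and a barrier is counted from the complex of the two partners.

The place to look near the reactant end is the pair of gaps across which the new bonds have to close, the one from C7 to C6 and the one from O1 to C8. In the calculation, at 3% of the stretch of the path in which the bonds change the electronic energy at B3LYP-D3(BJ)/def2-SVP in the gas phase is 4.9 kcal/mol above the complex of the two partners, with C7-C6 at 2.57 Å (bond order 0.07), O1-C8 at 2.69 Å (0.05).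

The next thing to look for is the top of the profile. The computed path has a barrier of 7.3 kcal/mol in electronic energy above the complex of the two partners at B3LYP-D3(BJ)/def2-SVP in the gas phase. A single-point refinement on the same geometries yields a barrier of 10.4 kcal/mol in electronic energy above the complex of the two partners at ωB97M-V/def2-TZVP//B3LYP-D3(BJ)/def2-SVP in the gas phase. As for its location, the transition state lies at 24% of the stretch of the path in which the bonds change.

Beyond the top, the matter of interest is the sequence of the two closures, and each bond has its own marker on the path. For the carbon-carbon bond, C7-C6 is half changed at 41% of that stretch. For the carbon-oxygen bond, O1-C8 is half changed at 58% of that stretch. The calculation's statement on the sequence is that along the path O1-C8 lags behind C7-C6.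

What remains is the product end, where the same two distances can be inspected once again, now as bonds of the heterocycle. There, at 99% of the stretch of the path in which the bonds change the electronic energy at B3LYP-D3(BJ)/def2-SVP in the gas phase is 40.4 kcal/mol below the complex of the two partners, with C7-C6 at 1.52 Å (bond order 0.98), O1-C8 at 1.60 Å (0.83).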